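`FC(F)(F)[C:6]([CH:1]=[CH2:7])=[CH2:4].O=C[CH:8]=[CH2:9]`

Two bonds have to be made: C7-C8 and C4-C9. C7-C8 forms between a methylene end of the diene and the carbon that carries the aldehyde group. C4-C9 forms between the other methylene end of the diene and the methylene end of the aldehyde. C7-C1 drops to a single bond. C6-C4 drops to a single bond. C8-C9 drops to a single bond. C1-C6 rises to a double bond. Nothing has to break outright.

I write this down for the trifluoromethyl member: `FC(F)(F)[C:6]([CH:1]=[CH2:7])=[CH2:4].O=C[CH:8]=[CH2:9]>>O=C[C@@H:8]1[CH2:7][CH:1]=[C:6](C(F)(F)F)[CH2:4][CH2:9]1`. There the diene is `[CH2:7]=[CH:1][C:6](=[CH2:4])C(F)(F)F`, the aldehyde is `[CH2:9]=[CH:8]C=O`, and the product is `O=C[C@@H:8]1[CH2:7][CH:1]=[C:6](C(F)(F)F)[CH2:4][CH2:9]1`. At the transition state the reacting atoms form a ring of six atoms: C7, C8, C9, C4, C6 and C1. All ten members share that list of bonds and that ring.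

What differs? The aldehyde stays `[CH2:9]=[CH:8]C=O` in every member. The group on C6 is what changes. I place that group relative to the reacting atoms. C6 is an inner carbon of the diene, and it is itself one of the six ring atoms. It takes on no new partner. C4 is bonded to it directly. C7 sits two bonds from it, through C1. In the product C6 ends up doubly bonded to C1, and the group stays on it, across the ring from C8.

Now I sort the members by the atom that joins the group to C6. Four members put carbon there: trifluoromethyl in `C=CC(=C)C(F)(F)F`, ethyl in `C=CC(=C)CC`, cyclopropyl in `C=CC(=C)C1CC1` and methyl in `C=CC(=C)C`. One puts sulfur there: methylsulfonyl in `C=CC(=C)S(C)(=O)=O`. Three put a halogen there: fluoro in `C=CC(=C)F`, chloro in `C=CC(=C)Cl` and bromo in `C=CC(=C)Br`. Two put oxygen there: acetoxy in `C=CC(=C)OC(C)=O` and methoxy in `C=CC(=C)OC`.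

Three things are open. How high is the climb for each member? How far has each new bond come at the transition state? Which other quantity changes from member to member along with the climb?

I take the climb now. For everything below, energies are given in electronic energy at ωB97M-V/def2-TZVP//B3LYP-D3(BJ)/def2-SVP in the gas phase, unless something else is named, and a barrier is counted from the separated molecules.

I begin with two of the carbon groups. The barrier in electronic energy above the separated molecules at ωB97M-V/def2-TZVP//B3LYP-D3(BJ)/def2-SVP in the gas phase for the trifluoromethyl member, 15.6 kcal/mol, and that for the ethyl member, 15.7 kcal/mol, are about the same.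

Next I put two halogens side by side. The barrier in electronic energy above the separated molecules at ωB97M-V/def2-TZVP//B3LYP-D3(BJ)/def2-SVP in the gas phase for the fluoro member, 17.8 kcal/mol, and that for the chloro member, 17.0 kcal/mol, are about the same.

Now cyclopropyl goes beside acetoxy, a carbon group beside an oxygen group. The barrier in electronic energy above the separated molecules at ωB97M-V/def2-TZVP//B3LYP-D3(BJ)/def2-SVP in the gas phase for the cyclopropyl member, 14.7 kcal/mol, and that for the acetoxy member, 15.1 kcal/mol, are about the same.

Methyl goes beside the remaining halogen. The barrier in electronic energy above the separated molecules at ωB97M-V/def2-TZVP//B3LYP-D3(BJ)/def2-SVP in the gas phase for the methyl member, 16.1 kcal/mol, and that for the bromo member, 16.9 kcal/mol, are about the same.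

Two members are still open, methoxy and the sulfur group. The calculation finds a barrier for the methoxy member of 14.8 kcal/mol in electronic energy above the separated molecules at ωB97M-V/def2-TZVP//B3LYP-D3(BJ)/def2-SVP in the gas phase. Then the sulfur group: the lowest barrier in electronic energy above the separated molecules at ωB97M-V/def2-TZVP//B3LYP-D3(BJ)/def2-SVP in the gas phase in the series is 13.2 kcal/mol, for the methylsulfonyl member. Over all ten I have a range of 4.6 kcal/mol between the lowest and the highest value of the barrier in electronic energy above the separated molecules at ωB97M-V/def2-TZVP//B3LYP-D3(BJ)/def2-SVP in the gas phase in the series.

Now I look for a quantity to set beside those climbs. I start at the atom that bears the group, and one convention comes in here: the bond orders are of Wiberg's kind, in the IAO basis and the charges are IAO charges, at B3LYP-D3(BJ)/def2-SVP. What charge does C6 carry in each diene? In rising order of the charge on C6 at the reactant end of the path: the methylsulfonyl member, -0.20 e; the trifluoromethyl member, -0.04 e, and the bromo member, -0.03 e, about the same; the chloro member, 0.02 e, and the cyclopropyl member, 0.03 e, and the ethyl member, 0.03 e, and the methyl member, 0.04 e, about the same; the acetoxy member, 0.20 e, and the methoxy member, 0.21 e, about the same; the fluoro member, 0.30 e. Is there a straight line from that charge to the climb? Across the series the barrier in electronic energy above the separated molecules at ωB97M-V/def2-TZVP//B3LYP-D3(BJ)/def2-SVP in the gas phase shows no usable straight-line relation with the charge on C6 at the reactant end of the path.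

I move on to the saddle point. Where does it stand on the path? The transition state is early in all ten members. How far have the two new bonds come there? I take the two oxygen groups to begin with. For the methoxy diene, the two forming bonds have made 27% of their change in bond order on average at the transition state of the methoxy member. For the acetoxy diene, the two forming bonds have made 34% of their change in bond order on average at the transition state of the acetoxy member.

Which of the two new bonds has come further, C7-C8 or C4-C9? I go through one member from each group that has a distinct joining atom, and I keep the distances beside the answer. At the transition state of the methoxy member, C7-C8 is less advanced than C4-C9, and C7-C8 at the transition state of the methoxy member, 2.85 Å, is longer than C4-C9, 2.09 Å. I stay with oxygen for one step: C4-C9 is further along than C7-C8 at the transition state of the acetoxy member, with C7-C8 at 2.70 Å and C4-C9 at 2.00 Å at the transition state of the acetoxy member. Then sulfur: at the transition state of the methylsulfonyl member, C4-C9 is further along than C7-C8, with C7-C8 at 2.55 Å and C4-C9 at 2.10 Å at the transition state of the methylsulfonyl member. Then a halogen: at the transition state of the chloro member, C7-C8 is less advanced than C4-C9, and C4-C9 at the transition state of the chloro member, 2.07 Å, is shorter than C7-C8, 2.59 Å. Then a carbon group: at the transition state of the methyl member, C7-C8 is less advanced than C4-C9, and C7-C8 at the transition state of the methyl member, 2.62 Å, is longer than C4-C9, 2.05 Å.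

How evenly do the two bonds change in these members? I note a synchronicity of 0.43 at the transition state of the methoxy member and a synchronicity of 0.53 at the transition state of the acetoxy member. Beside those I set a synchronicity of 0.67 at the transition state of the methylsulfonyl member and a synchronicity of 0.59 at the transition state of the methyl member.

One quantity remains, and it belongs to the far end of the path: the energy of the whole change, from the two separate molecules to the separate ring. I go through the groups again in the same sorting. Of the carbon groups, the calculation has a reaction energy for the trifluoromethyl member of -48.5 kcal/mol in electronic energy between the separate, relaxed molecules of the two sides at ωB97M-V/def2-TZVP//B3LYP-D3(BJ)/def2-SVP in the gas phase, and beside it a reaction energy for the ethyl member of -45.8 kcal/mol in electronic energy between the separate, relaxed molecules of the two sides at ωB97M-V/def2-TZVP//B3LYP-D3(BJ)/def2-SVP in the gas phase. The other two carbon groups come with a reaction energy for the cyclopropyl member of -46.0 kcal/mol in electronic energy between the separate, relaxed molecules of the two sides at ωB97M-V/def2-TZVP//B3LYP-D3(BJ)/def2-SVP in the gas phase and a reaction energy for the methyl member of -45.3 kcal/mol in electronic energy between the separate, relaxed molecules of the two sides at ωB97M-V/def2-TZVP//B3LYP-D3(BJ)/def2-SVP in the gas phase. The sulfur group comes with a reaction energy for the methylsulfonyl member of -49.6 kcal/mol in electronic energy between the separate, relaxed molecules of the two sides at ωB97M-V/def2-TZVP//B3LYP-D3(BJ)/def2-SVP in the gas phase. The halogens come with a reaction energy for the fluoro member of -46.0 kcal/mol in electronic energy between the separate, relaxed molecules of the two sides at ωB97M-V/def2-TZVP//B3LYP-D3(BJ)/def2-SVP in the gas phase, a reaction energy for the chloro member of -46.8 kcal/mol in electronic energy between the separate, relaxed molecules of the two sides at ωB97M-V/def2-TZVP//B3LYP-D3(BJ)/def2-SVP in the gas phase and a reaction energy for the bromo member of -46.9 kcal/mol in electronic energy between the separate, relaxed molecules of the two sides at ωB97M-V/def2-TZVP//B3LYP-D3(BJ)/def2-SVP in the gas phase. The oxygen groups come with a reaction energy for the acetoxy member of -48.0 kcal/mol in electronic energy between the separate, relaxed molecules of the two sides at ωB97M-V/def2-TZVP//B3LYP-D3(BJ)/def2-SVP in the gas phase and a reaction energy for the methoxy member of -45.6 kcal/mol in electronic energy between the separate, relaxed molecules of the two sides at ωB97M-V/def2-TZVP//B3LYP-D3(BJ)/def2-SVP in the gas phase.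

Does the reaction energy go along with the barrier here?

Among the ten members, in fifteen of the eighteen pairs that differ in both, the lower barrier in electronic energy above the separated molecules at ωB97M-V/def2-TZVP//B3LYP-D3(BJ)/def2-SVP in the gas phase goes with the lower reaction energy between the separate, relaxed molecules of the two sides, in the other three with the higher; in nine further pairs the barrier differs though the reaction energy does not.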